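`CC[C:10](=[C:7]=[O:2])[C:4](C)=[O:8].C[C:6]#[CH:1]`

C10 carries an ethyl group and stands between two reacting centres: C7, the central carbon of the ketene, and C4, which bears a methyl group and the carbonyl oxygen O8. In the alkyne, C6 carries a methyl group and C1 carries a hydrogen.

What does the step do to these atoms? Drawn in full, it is `CC[C:10](=[C:7]=[O:2])[C:4](C)=[O:8].C[C:6]#[CH:1]>>CC[c:10]1[c:7](=[O:2])[c:6](C)[cH:1][o:8][c:4]1C`. The step drawn here, read from left to right, is a [4+2] cycloaddition of an alpha-oxoketene with an alkyne to a 4H-pyran-4-one. Two bonds form, O8-C1 and C7-C6. The product holds a six-membered ring.

What might one expect before any energy is known? The forecaster reasoned that propyne would bring no strong donor, so it expected no strong acceleration. The forecaster judged that the ethyl group on C10 and the methyl group on C4 would have only mild effects. The forecaster reasoned that the weak second pi bond of the alkyne and the cumulene bond of the ketene would be traded for two sigma bonds. It expected the new ring to add delocalization, and it concluded that the step should be strongly exothermic.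

How high is the saddle point? For everything that comes next, energies are given in electronic energy at ωB97M-V/def2-TZVP//B3LYP-D3(BJ)/def2-SVP in the gas phase, unless something else is named, and a barrier is counted from the separated molecules. The calculation places the saddle point at a barrier of 27.0 kcal/mol in electronic energy above the separated molecules at ωB97M-V/def2-TZVP//B3LYP-D3(BJ)/def2-SVP in the gas phase. The blind forecast of 21.0 kcal/mol for the barrier in electronic energy above the separated molecules at ωB97M-V/def2-TZVP//B3LYP-D3(BJ)/def2-SVP in the gas phase lies 6.0 kcal/mol under the calculated value.

What does the kind of energy change? With zero-point energy included, the step has a barrier of 28.3 kcal/mol in electronic energy with zero-point energy above the separated molecules at ωB97M-V/def2-TZVP//B3LYP-D3(BJ)/def2-SVP in the gas phase. Enthalpy comes next, with a barrier of 27.6 kcal/mol in enthalpy above the separated molecules at ωB97M-V/def2-TZVP//B3LYP-D3(BJ)/def2-SVP in the gas phase. The harmonic free energy then gives a barrier of 40.1 kcal/mol in free energy (harmonic, 1 atm) above the separated molecules at ωB97M-V/def2-TZVP//B3LYP-D3(BJ)/def2-SVP in the gas phase.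

The treatment of low modes after Grimme gives each vibration an entropy between that of a harmonic oscillator and that of a free rotor, closer to the rotor the softer the vibration, while zero-point energy and enthalpy stay harmonic. This treatment gives a barrier of 40.3 kcal/mol in free energy (low modes after Grimme, 1 atm) above the separated molecules at ωB97M-V/def2-TZVP//B3LYP-D3(BJ)/def2-SVP in the gas phase.

The standard state is the next choice. Under the new standard state the harmonic treatment gives a barrier of 38.2 kcal/mol in free energy (harmonic, 1 M) above the separated molecules at ωB97M-V/def2-TZVP//B3LYP-D3(BJ)/def2-SVP in the gas phase. The treatment of low modes gives a barrier of 38.4 kcal/mol in free energy (low modes after Grimme, 1 M) above the separated molecules at ωB97M-V/def2-TZVP//B3LYP-D3(BJ)/def2-SVP in the gas phase.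

From where is the climb counted? Up to here every barrier has started at the separated molecules. The two partners also form a complex at the reactant end of the path, and this minimum is a starting point of its own. The calculation counts a barrier of 29.1 kcal/mol in electronic energy above the complex of the two partners at ωB97M-V/def2-TZVP//B3LYP-D3(BJ)/def2-SVP in the gas phase. The same start in free energy gives a barrier of 33.2 kcal/mol in free energy (harmonic, 1 M) above the complex of the two partners at ωB97M-V/def2-TZVP//B3LYP-D3(BJ)/def2-SVP in the gas phase.

Where does the step lead? The two sides have a -57.5 kcal/mol reaction energy in electronic energy between the separate, relaxed molecules of the two sides at ωB97M-V/def2-TZVP//B3LYP-D3(BJ)/def2-SVP in the gas phase. The blind forecast of -56.0 kcal/mol for the reaction energy in electronic energy between the separate, relaxed molecules of the two sides at ωB97M-V/def2-TZVP//B3LYP-D3(BJ)/def2-SVP in the gas phase lies 1.5 kcal/mol over the calculated value and counts as a hit. The path has a -55.5 kcal/mol reaction energy in electronic energy between the minima at the two ends of the path at ωB97M-V/def2-TZVP//B3LYP-D3(BJ)/def2-SVP in the gas phase. The geometry method gives a -60.9 kcal/mol reaction energy in electronic energy between the minima at the two ends of the path at B3LYP-D3(BJ)/def2-SVP in the gas phase.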